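The bonds at issue in `C/[N:5]=[CH:4]/[CH:1]=[C:2](/c1ccoc1)[O:6][SiH:3](C)C>>C[N:5](/[CH:4]=[CH:1]\[C:2](c1ccoc1)=[O:6])[SiH:3](C)C` are N5-Si3, to be made, and O6-Si3, to be broken.

As drawn, from left to right, this step is a 1,5-shift of a silyl group from oxygen to nitrogen.

What is the molecule on the left? It is an open chain running through N5, C4, C1, C2 and O6. N5-C4 is a double bond, C1-C2 is a double bond, and a single bond links C4 to C1. O6 has two single bonds, one to C2 and one to Si3, and N5 has no bond to silicon.

What sits at the reacting atoms? N5 bears a methyl group, and Si3 bears one hydrogen and two methyl groups. C2 bears a furan ring, joined through a ring carbon that has no bond to the ring oxygen. C4 and C1 bear one hydrogen each.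

What is the molecule on the right? It is a ketone with a silyl-bearing amine nitrogen. C2-O6 rises to a double bond, which makes C2 the carbonyl carbon between C1 and the furan ring. C1-C2 drops to a single bond, and N5-C4 drops to a single bond. The carbon-carbon double bond now joins C4 and C1. N5 has three single bonds, to its methyl carbon, to C4 and to Si3.

Only the level of the energy changes: the geometries are those of B3LYP-D3(BJ)/def2-SVP; by reaction energy is meant the difference between the reactant and the product, each at its lowest located minimum; the energies are electronic, in the gas phase.

From M06-2X/def2-TZVP to ωB97M-V/def2-TZVP this step's reaction energy goes from 0.8 kcal/mol to -0.9 kcal/mol; the shift is -1.7 kcal/mol; the reaction energy's sign turns between the two levels.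

Within the class, over 66 counted steps, the shift has its median at -1.4 kcal/mol; -2.1 kcal/mol to -0.7 kcal/mol holds eight of ten; this step is among those counted and lies inside that span.

Given a further step of the class, take 1.4 kcal/mol off the value at M06-2X/def2-TZVP, and the result estimates its reaction energy at ωB97M-V/def2-TZVP; the margin is 0.7 kcal/mol, that span's farthest reach from its median; it is the shift's spread that the margin measures: how near either level comes to the true value is another matter.

This step by the rule: 0.8 kcal/mol less 1.4 kcal/mol comes to -0.6 kcal/mol; the value computed at ωB97M-V/def2-TZVP is -0.9 kcal/mol; the difference, 0.3 kcal/mol, is inside the margin.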